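`CC(=O)O[C@:1]1(C)[CH2:4][CH:8]=[N:9]1>>CC(=O)O/[C:1](C)=[N:9]/[CH:8]=[CH2:4]`

`C[C@@:1]1(C2OCCO2)[CH2:4][CH:8]=[N:9]1>>C/[C:1](C1OCCO1)=[N:9]\[CH:8]=[CH2:4]`

Read from left to right, both reactions drawn here are of one class: each is a four-electron ring opening of a 1-azetine.

Both reactants share one skeleton: a four-membered ring of C1, C4, C8 and N9, with a methylene group at C4, a hydrogen on C8 and a double bond between C8 and N9. C1 is a fully substituted ring carbon, bonded to C4, N9, a methyl group and the one group that differs. In both reactions C4-C1 breaks, and no bond forms between atoms that were apart. C4-C8 rises to a double bond, N9-C1 rises to a double bond, and C8-N9 drops to a single bond. In the acetoxy member the group on C1 is an acetate ester joined through its single-bonded oxygen, so C1 bears an oxygen directly. In the 1,3-dioxolan-2-yl member it is a saturated five-membered ring with two oxygens, joined through the carbon between them, so C1 bears a carbon there and each ring oxygen lies two bonds from C1. The changed group therefore stands directly on C1, an end of the breaking bond. Each product is an open chain: a vinyl group made of C4 and C8 is bonded through C8 to N9, and C1 keeps its methyl group and the varied group.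

A gap is called only where it is larger than 1.0 kcal/mol; the geometries come from B3LYP-D3(BJ)/def2-SVP for both levels; electronic energy and the gas phase apply to every barrier here; either member's barrier starts from the reactant at its lowest located minimum.

For the acetoxy member the barrier at B3LYP/def2-SVP is 28.8 kcal/mol, for the 1,3-dioxolan-2-yl member it is 37.5 kcal/mol, a gap of 8.7 kcal/mol with the acetoxy member as the lower.

The acetoxy member's barrier stands at 28.8 kcal/mol and the 1,3-dioxolan-2-yl member's at 37.4 kcal/mol at B3LYP-D3(BJ)/def2-SVP; the gap is 8.6 kcal/mol, and the lower barrier is the acetoxy member's.

The change from B3LYP/def2-SVP to B3LYP-D3(BJ)/def2-SVP moves the acetoxy member's barrier by 0.0 kcal/mol and the 1,3-dioxolan-2-yl member's by -0.1 kcal/mol; the gap between the two, counted as the 1,3-dioxolan-2-yl member's barrier less the acetoxy member's, changes from +8.7 kcal/mol to +8.6 kcal/mol, by 0.1 kcal/mol.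

For the 399 pairs counted in this class, which 336 reactions make up, a single barrier moves by a median of 0.3 kcal/mol, the gap of a pair by a median of 0.2 kcal/mol, signs left aside; eight of ten gaps stay within 0.8 kcal/mol; among the 266 pairs with a called gap at B3LYP/def2-SVP the order is the same at B3LYP-D3(BJ)/def2-SVP for 254, the other way round for none and too close to call for 12; this pair is one of those counted.

Turning to a further pair of the class, carry the gap over from B3LYP/def2-SVP to B3LYP-D3(BJ)/def2-SVP unchanged and allow 0.8 kcal/mol, which covers eight cases of ten; the barriers themselves move somewhat further: 0.3 kcal/mol in the median against 0.2 kcal/mol, less than twice as far; the 0.8 kcal/mol comes from the spread of the gaps' moves and says nothing of the error of either level.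

Here the gap moves by 0.1 kcal/mol, which is within the allowance of 0.8 kcal/mol; and the order stands: the lower barrier is the acetoxy member's at B3LYP/def2-SVP and at B3LYP-D3(BJ)/def2-SVP.

How often such an estimate holds was counted on some computed cases of the class; for further cases it may hold less often.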